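Which bonds have to be made and which broken in `N#C/[CH:8]=[CH:6]/[CH:3]=[CH2:5].CC[C:7]#[C:9]C(=O)OC>>CC[C:7]1=[C:9](C(=O)OC)[C@H:8](C#N)[CH:6]=[CH:3][CH2:5]1`? Two bonds form, C5-C7 and C8-C9. The methylene end C5 joins C7, the alkyne carbon that bears the ethyl group, and C8, the carbon with the cyano group, joins C9, the alkyne carbon with the ester group. As drawn, no bond breaks outright; you only have order changing along the chain. C5-C3 and C6-C8 drop to single bonds, C3-C6 rises to a double bond, and C7-C9 drops to a double bond.

As drawn, from left to right, this step is a Diels-Alder reaction with an alkyne as the dienophile. Turning an acyl group about its bond to the alkyne carbon can give more than one saddle point, and only one of them is given here, so its barrier is not shown to be the lowest; in a check of twelve reactions of ester and ketone alkynes (b3lyp-d3bj with def2-svp, three starts each, one group turned) two or three were found, the next about as high as the lowest on ten.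

Where was the geometry found? The saddle point, at which the reacting atoms form a ring of six atoms, and the minima on both sides were optimised at B3LYP-D3(BJ)/def2-SVP. Every other level you meet today is a single point on those geometries. What, then, is the barrier at each level, what is the reaction energy at each, and how far does each barrier stand from the one at the geometry's own level?

Here the level is B3LYP-D3(BJ)/def2-SVP in the gas phase, energies are told in electronic energy and a barrier is measured from the separated molecules, save where something else is named.

Begin at home, where the saddle point has a 14.1 kcal/mol barrier in electronic energy above the separated molecules at B3LYP-D3(BJ)/def2-SVP in the gas phase. Now take the first of the single points, and you get a 24.6 kcal/mol barrier in electronic energy above the separated molecules at B3LYP/6-31G(d)//B3LYP-D3(BJ)/def2-SVP in the gas phase. The second one gives you a 13.3 kcal/mol barrier in electronic energy above the separated molecules at B3LYP-D3(BJ)/6-31G(d)//B3LYP-D3(BJ)/def2-SVP in the gas phase. What do the remaining three levels say? You find a 15.3 kcal/mol barrier in electronic energy above the separated molecules at PBE0-D3(BJ)/def2-TZVP//B3LYP-D3(BJ)/def2-SVP in the gas phase. Then comes a 20.2 kcal/mol barrier in electronic energy above the separated molecules at ωB97M-V/def2-TZVP//B3LYP-D3(BJ)/def2-SVP in the gas phase. The final single point yields an 18.7 kcal/mol barrier in electronic energy above the separated molecules at ωB97X-D/def2-SVP//B3LYP-D3(BJ)/def2-SVP in the gas phase.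

Now the reaction energies, in the same order of levels. You begin with a reaction energy that comes to -61.7 kcal/mol in electronic energy between the separate, relaxed molecules of the two sides at B3LYP-D3(BJ)/def2-SVP in the gas phase. Next stands a reaction energy that comes to -49.7 kcal/mol in electronic energy between the separate, relaxed molecules of the two sides at B3LYP/6-31G(d)//B3LYP-D3(BJ)/def2-SVP in the gas phase. Then you have a reaction energy that comes to -61.0 kcal/mol in electronic energy between the separate, relaxed molecules of the two sides at B3LYP-D3(BJ)/6-31G(d)//B3LYP-D3(BJ)/def2-SVP in the gas phase. The fourth entry is a reaction energy that comes to -63.6 kcal/mol in electronic energy between the separate, relaxed molecules of the two sides at PBE0-D3(BJ)/def2-TZVP//B3LYP-D3(BJ)/def2-SVP in the gas phase. After it you meet a reaction energy that comes to -61.4 kcal/mol in electronic energy between the separate, relaxed molecules of the two sides at ωB97M-V/def2-TZVP//B3LYP-D3(BJ)/def2-SVP in the gas phase. The series closes with a reaction energy that comes to -68.4 kcal/mol in electronic energy between the separate, relaxed molecules of the two sides at ωB97X-D/def2-SVP//B3LYP-D3(BJ)/def2-SVP in the gas phase.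

How far, then, does each barrier stand from the home value? Take the first single point: from B3LYP-D3(BJ)/def2-SVP to B3LYP/6-31G(d)//B3LYP-D3(BJ)/def2-SVP the barrier, counted from the separated molecules, rises by 10.5 kcal/mol; both barriers are in electronic energy in the gas phase. For the second, from B3LYP-D3(BJ)/def2-SVP to B3LYP-D3(BJ)/6-31G(d)//B3LYP-D3(BJ)/def2-SVP the barrier, counted from the separated molecules, moves by 0.8 kcal/mol: the two values count as about the same; both barriers are in electronic energy in the gas phase. Go on to the third: from B3LYP-D3(BJ)/def2-SVP to PBE0-D3(BJ)/def2-TZVP//B3LYP-D3(BJ)/def2-SVP the barrier, counted from the separated molecules, rises by 1.2 kcal/mol; both barriers are in electronic energy in the gas phase. For the fourth, from B3LYP-D3(BJ)/def2-SVP to ωB97M-V/def2-TZVP//B3LYP-D3(BJ)/def2-SVP the barrier, counted from the separated molecules, rises by 6.1 kcal/mol; both barriers are in electronic energy in the gas phase. And for the fifth, from B3LYP-D3(BJ)/def2-SVP to ωB97X-D/def2-SVP//B3LYP-D3(BJ)/def2-SVP the barrier, counted from the separated molecules, rises by 4.6 kcal/mol; both barriers are in electronic energy in the gas phase.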